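The groups on and beside the reacting atoms can be read from the drawing: `C[C:7]1=[CH:10][C@@H:5]2[C:8](=O)[O:9][C@H:2]1[CH:3]=[C:11]2c1cccs1>>C[c:7]1[cH:10][cH:5][c:11](-c2cccs2)[cH:3][cH:2]1.O=[C:8]=[O:9]`. The step drawn here, read from left to right, is a retro-Diels-Alder loss of carbon dioxide from the bicyclic adduct of a 2-pyrone and an alkyne.

What sits at the reacting atoms? C5 carries one hydrogen and stands next to C11, which bears a thiophene ring joined through the carbon beside its sulfur. C2 also carries one hydrogen and stands next to C7, which bears a methyl group. C8 is a carbonyl carbon, and O9 is its ester oxygen.

How is the adduct built? C5 and C2 are its bridgeheads, linked by three bridges: C10 and C7, joined by a double bond; C11 and C3, joined by a double bond; and C8 and O9, the ester.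

What stands on the product side? Two molecules. One is `C[c:7]1[cH:10][cH:5][c:11](-c2cccs2)[cH:3][cH:2]1`, whose benzene ring is made up of C7, C10, C5, C11, C3 and C2, with the methyl group and the thiophene ring on opposite corners. The other is `O=[C:8]=[O:9]`, carbon dioxide, made of C8, O9 and the carbonyl oxygen.

Which bonds are gone, and which are new? C5-C8 breaks and C2-O9 breaks; these are the two bonds that hold the ester bridge to the bridgeheads. No pair of atoms that stood apart in the adduct is joined in the products. O9-C8 rises to a double bond. C5-C10, C5-C11, C7-C2 and C2-C3 gain double-bond character, while C10-C7 and C11-C3, double in the adduct, are bonds of the benzene ring.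

Each reaction energy is taken between the separate, relaxed molecules of the two sides; the geometries come from B3LYP-D3(BJ)/def2-SVP and stay the same at both levels; the energies are electronic, in the gas phase. From B3LYP-D3(BJ)/def2-SVP to ωB97M-V/def2-TZVP this step's reaction energy goes from -44.1 kcal/mol to -41.1 kcal/mol; that is a shift of +3.0 kcal/mol. For this class (367 counted steps), the same change of level shifts the reaction energy by +3.6 kcal/mol in the median, by +3.0 kcal/mol to +4.4 kcal/mol in eight of ten; this step, one of those counted, lies at the lower end of that span. For a further step of this class, the reaction energy at ωB97M-V/def2-TZVP is estimated as the one at B3LYP-D3(BJ)/def2-SVP plus 3.6 kcal/mol, allowing 0.8 kcal/mol, that span's farthest reach from its median; that margin is on the change of level alone. On this step: -44.1 kcal/mol plus 3.6 kcal/mol gives -40.5 kcal/mol, where ωB97M-V/def2-TZVP gives -41.1 kcal/mol, 0.6 kcal/mol away, inside the margin.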